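The bonds to be made and broken are read from the drawn reaction, `N#CC/C=[C:6]1/[CH2:7][C:5](=O)[O:9]1>>N#CCC=[C:6]=[O:9].O=[C:5]=[CH2:7]`. As drawn, from left to right, this step is a [2+2] cycloreversion of a 4-alkylidene beta-lactone to two ketenes. On the left stands one molecule, `N#CC/C=[C:6]1/[CH2:7][C:5](=O)[O:9]1`, with a four-membered ring of C5, C7, C6 and O9. C7-C6 and C5-O9 break, and these are opposite edges of that ring. The other two ring bonds become double bonds of the products: C7-C5 rises to a double bond, and O9-C6 rises to a double bond. C7 is a methylene carbon. C5 carries an exocyclic carbonyl oxygen. C6 carries an exocyclic double bond to a methine carbon, and this carbon bears a cyanomethyl group. On the right stand two molecules. The ketene `N#CCC=[C:6]=[O:9]` holds C6 and O9, with the cyanomethyl group on the methine carbon at the end of its cumulated double bonds. The ketene `O=[C:5]=[CH2:7]` holds C5 and C7, and it is the unsubstituted one, with two hydrogens on C7. In this class one molecule becomes two; a reaction energy here is the product side's energy less the reactant side's, taken between the separate, relaxed molecules of the two sides; everything here is at B3LYP-D3(BJ)/def2-SVP in the gas phase, the geometries and harmonic frequencies too. This step has an electronic reaction energy of 29.8 kcal/mol; with zero-point energy it stands at 24.6 kcal/mol: a correction of -5.2 kcal/mol. The correction is a change in zero-point energy, the energy that every vibration keeps even at absolute zero: two molecules made from one have fewer vibrations together than the one had. For the 8,144 computed steps of whatever class in which one molecule becomes two, the largest with 24 non-hydrogen atoms, the median of the corrections is -3.8 kcal/mol and four in five fall between -5.0 kcal/mol and -2.4 kcal/mol; for a step whose class is not counted, that gives: electronic reaction energy less 3.8 kcal/mol, margin 1.4 kcal/mol. Counting this class alone, 54 steps give a median correction of -4.9 kcal/mol, four in five between -5.3 kcal/mol and -4.5 kcal/mol; this step's own correction lies inside that range. With the class known, take 4.9 kcal/mol off a further step's electronic reaction energy to get the one with zero-point energy, with a margin of 0.4 kcal/mol, as far as that range reaches from the median; both margins are on the correction between the two kinds of energy, neither on the level's own error. On this step, by the count of molecules alone, 29.8 kcal/mol less 3.8 kcal/mol gives 26.0 kcal/mol, 1.4 kcal/mol from the computed 24.6 kcal/mol: inside the count's margin of 1.4 kcal/mol. The class's rule yields 29.8 kcal/mol less 4.9 kcal/mol, that is 24.9 kcal/mol, and leaves 0.3 kcal/mol to the computed 24.6 kcal/mol: inside the class's margin of 0.4 kcal/mol; of the two the class's rule lands nearer.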